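In `C[C:3]1(C)[N:9]=[N:8][C:6]2(CCC2)[S:1]1>>C[C:3](C)=[S+:1][C-:6]1CCC1.[N:9]#[N:8]`, the bonds to be made and broken are your starting point: C3-N9 and N8-C6 break, and no bond forms between atoms that were apart. As drawn, from left to right, this step is a loss of dinitrogen from a 2,5-dihydro-1,3,4-thiadiazole to a reactive thiocarbonyl ylide, which goes on to a thiirane in the Barton-Kellogg olefination.

What do you have on the left? The reactant, `C[C:3]1(C)[N:9]=[N:8][C:6]2(CCC2)[S:1]1`, is a five-membered ring of C3, N9, N8, C6 and S1, with a double bond between N9 and N8. C3 carries two methyl groups. C6 is also a member of a cyclobutane ring, whose other three ring atoms are methylene carbons, and that one atom is all the two rings share.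

And what stands on the right? Two molecules. N9 and N8 leave as dinitrogen, `[N:9]#[N:8]`, and N9-N8 rises to a triple bond. The other molecule is the ylide, `C[C:3](C)=[S+:1][C-:6]1CCC1`, with an open chain of C3, S1 and C6 at its centre. C3-S1 rises to a double bond, and S1 carries a formal positive charge. Which atom carries the negative one? C6, a member of the four-membered ring, which has three neighbours on this side: two ring carbons and S1. C3 has three as well: two methyl carbons and S1.

Only the level of the energy changes: the geometries are those of B3LYP-D3(BJ)/def2-SVP; a reaction energy is the difference between the separate, relaxed molecules of the two sides; all energies are electronic energies in the gas phase. From M06-2X/def2-TZVP to ωB97M-V/def2-TZVP this step's reaction energy goes from 14.7 kcal/mol to 18.1 kcal/mol, a shift of +3.4 kcal/mol. Within the class, over 31 counted steps, the median shift is +3.5 kcal/mol and eight of ten fall between +2.2 kcal/mol and +4.1 kcal/mol; this step is among those counted and lies inside that span. With a further step of this class in hand, add 3.5 kcal/mol to its reaction energy at M06-2X/def2-TZVP to estimate the one at ωB97M-V/def2-TZVP, give or take 1.3 kcal/mol (how far the span above reaches from its median); it is the shift's spread that the margin measures: how near either level comes to the true value is another matter. Applied to this step, the rule turns 14.7 kcal/mol into 18.2 kcal/mol (plus 3.5 kcal/mol); the value computed at ωB97M-V/def2-TZVP is 18.1 kcal/mol; the difference, 0.1 kcal/mol, is inside the margin.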